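Read the groups on the reacting atoms straight from this drawing: `C[C:2]([N+](=O)[O-])=[CH2:3].C[C:5](=[O:8])[O:4][OH:9]>>C[C@:2]1([N+](=O)[O-])[CH2:3][O:9]1.C[C:5]([OH:8])=[O:4]`. The step drawn here, read from left to right, is an epoxidation of an alkene by a peracid (the Prilezhaev reaction).

What stands on the alkene? C2 carries a methyl group and a nitro group, the nitro group drawn with a positive nitrogen and a negative oxygen, and C2 is doubly bonded to C3. C3 is a methylene end, with two hydrogens. So you have one alkene carbon with two substituents and one with none.

And the peracid? Read its chain of atoms from the carbonyl end. C5 bears a methyl group, a double bond to O8 and a single bond to O4. O4 is bonded to O9, and O9 ends the chain with H9. You are looking at a peroxide link between O4 and O9, with C5 bonded to O4 and H9 bonded to O9.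

Which bonds have to change? Start at O9, the outer oxygen of the peroxide link. O9-O4 breaks and O9-H9 breaks, and these are the two bonds lost in this step. O9 then bonds to both alkene carbons: C3-O9 forms, C2-O9 forms, and C3-C2 drops to a single bond. What becomes of H9? H9-O8 forms, on the oxygen that was the carbonyl oxygen of the peracid. At C5, C5-O8 drops to a single bond and O4-C5 rises to a double bond.

What is new in the products? One is a three-membered ring of C2, C3 and O9, with C2 still carrying its methyl and nitro groups and C3 now a ring methylene. The other is a carboxylic acid, with O8 and H9 as its hydroxyl group and O4 as its carbonyl oxygen.

In this class two molecules meet at the saddle point; level, geometries and harmonic frequencies: B3LYP-D3(BJ)/def2-SVP; ideal gases, 298.15 K, 1 atm each; barriers count from the separated molecules. Added here are the changes in zero-point energy and thermal enthalpy and the entropy term, which is minus the temperature times the change in entropy. The barrier goes from 16.8 kcal/mol in electronic energy to 27.4 kcal/mol in free energy: by +10.6 kcal/mol. By itself the entropy term is +11.0 kcal/mol: two molecules that moved freely are one unit at the saddle point, and that motion is now vibration. 177 reactions counted for the class: a median correction of +10.8 kcal/mol, four in five between +10.2 kcal/mol and +11.8 kcal/mol; here it lies inside that range. What to try on a further reaction of the class: add 10.8 kcal/mol, allow a margin of 1.0 kcal/mol; at least four cases in five stayed inside that. This reaction's own sum, 27.6 kcal/mol, misses the computed 27.4 kcal/mol by 0.2 kcal/mol: inside the margin.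

How often such an estimate holds was counted on some computed cases of the class; for further cases it may hold less often.

B3LYP-D3(BJ)/def2-SVP puts this step's electronic barrier too low: on the same geometries ωB97M-V/def2-TZVP gives 30.6 kcal/mol.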